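Read the step from its drawing: `Fc1cccc(/[CH:3]=[CH:9]/[CH2:7][N:5]=[N+:1]=[N-:2])c1>>Fc1cccc([C@@H:3]([N:2]=[N+:1]=[N-:5])[CH:9]=[CH2:7])c1`. In the reactant, C7 is a methylene carbon that carries the azide group through N5. C3, at the other end of the three-carbon chain, carries a benzene ring with a fluorine atom meta to the chain. C9, between them, bears a hydrogen atom and no other group, and C3 and C9 share the double bond. Within the azide group, N1 is the central nitrogen with the formal positive charge and N2 is the terminal nitrogen with the formal negative charge.

Which bonds have to change? N2-C3 forms and N5-C7 breaks. C7-C9 rises to a double bond and C9-C3 drops to a single bond. On the right, the azide group stands on C3, next to the ring, and C7 has become the methylene end of the double bond. C3 now bears four different groups and is drawn with one configuration. As drawn, from left to right, this step is a [3,3]-sigmatropic shift of an allylic azide (Winstein rearrangement).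

On which geometries do the energies stand? The saddle point and the minima on both sides were optimised at B3LYP-D3(BJ)/def2-SVP, and every other level here is a single point on those geometries. Barriers are counted from the reactant at its lowest located minimum; unless something else is named they are given in electronic energy, in the gas phase, at B3LYP-D3(BJ)/def2-SVP.

What does each of the other levels do to the barrier on these geometries? Take the other basis set to begin with. Set against B3LYP-D3(BJ)/def2-SVP, B3LYP/6-31G(d)//B3LYP-D3(BJ)/def2-SVP moves the barrier, counted from the reactant at its lowest located minimum, by 0.1 kcal/mol, which counts as about the same, both in electronic energy in the gas phase (this shift includes the effect of dropping the dispersion correction). The next level keeps that basis set: set against B3LYP-D3(BJ)/def2-SVP, B3LYP-D3(BJ)/6-31G(d)//B3LYP-D3(BJ)/def2-SVP lowers the barrier, counted from the reactant at its lowest located minimum, by 2.8 kcal/mol, both in electronic energy in the gas phase. Two further levels remain. Set against B3LYP-D3(BJ)/def2-SVP, M06-2X/6-311+G(d,p)//B3LYP-D3(BJ)/def2-SVP raises the barrier, counted from the reactant at its lowest located minimum, by 3.1 kcal/mol, both in electronic energy in the gas phase. Set against B3LYP-D3(BJ)/def2-SVP, PBE0-D3(BJ)/def2-SVP//B3LYP-D3(BJ)/def2-SVP raises the barrier, counted from the reactant at its lowest located minimum, by 3.8 kcal/mol, both in electronic energy in the gas phase.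

How high, then, is the barrier at each level? With the saddle point and the minima on both sides kept as optimised at B3LYP-D3(BJ)/def2-SVP, the barrier in electronic energy above the reactant at its lowest located minimum in the gas phase comes to 25.5 kcal/mol at B3LYP-D3(BJ)/def2-SVP, 25.4 kcal/mol at B3LYP/6-31G(d), 22.7 kcal/mol at B3LYP-D3(BJ)/6-31G(d), 28.6 kcal/mol at M06-2X/6-311+G(d,p) and 29.3 kcal/mol at PBE0-D3(BJ)/def2-SVP.

And what separates the two sides of the drawn reaction? The calculation gives a reaction energy in electronic energy between the separate, relaxed molecules of the two sides at B3LYP-D3(BJ)/def2-SVP in the gas phase that comes to 4.3 kcal/mol. Next stands a reaction energy in electronic energy between the separate, relaxed molecules of the two sides at B3LYP/6-31G(d)//B3LYP-D3(BJ)/def2-SVP in the gas phase that comes to 6.2 kcal/mol. Then comes a reaction energy in electronic energy between the separate, relaxed molecules of the two sides at B3LYP-D3(BJ)/6-31G(d)//B3LYP-D3(BJ)/def2-SVP in the gas phase that comes to 4.8 kcal/mol. The remaining two entries are a reaction energy in electronic energy between the separate, relaxed molecules of the two sides at M06-2X/6-311+G(d,p)//B3LYP-D3(BJ)/def2-SVP in the gas phase that comes to 2.5 kcal/mol and a reaction energy in electronic energy between the separate, relaxed molecules of the two sides at PBE0-D3(BJ)/def2-SVP//B3LYP-D3(BJ)/def2-SVP in the gas phase that comes to 4.1 kcal/mol.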